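Start with what hangs on the reacting atoms. In `FC(F)(F)[C:5]#[N+:9][O-:2]` a trifluoromethyl group sits on C5, and C5 is triply bonded to N9, which in turn carries O2. As drawn, N9 bears a formal plus charge and O2 a formal minus charge, so this partner is a nitrile oxide with a carbon at one end of the chain and an oxygen at the other. In `CC(C)/[CH:7]=[CH:3]/[N+](=O)[O-]` the reacting atoms are the two carbons of the double bond. C3 carries the nitro group and one hydrogen, and C7 carries the isopropyl group and one hydrogen. The double bond is drawn trans, with the nitro group and the isopropyl group across it from each other. The atoms of those groups carry no labels, and none of their bonds changes.

The reaction as drawn is `FC(F)(F)[C:5]#[N+:9][O-:2].CC(C)/[CH:7]=[CH:3]/[N+](=O)[O-]>>CC(C)[C@@H:7]1[O:2][N:9]=[C:5](C(F)(F)F)[C@H:3]1[N+](=O)[O-]`. Read the labels across the arrow. C5 becomes bonded to C3, and O2 becomes bonded to C7. So the carbon with the trifluoromethyl group meets the carbon with the nitro group, and the oxygen meets the carbon with the isopropyl group. Two bonds form, C5-C3 and O2-C7. In the same step C5-N9 drops to a double bond and C3-C7 drops to a single bond. The product is a five-membered ring. Walking round it from O2 one meets N9, C5, C3 and C7, and C7 is bonded back to O2. N9 and O2 are drawn neutral in the product. The nitro group stands on C3, the ring carbon next to C5 and its trifluoromethyl group, and the isopropyl group stands on C7, the ring carbon next to O2. C3 and C7 each hold four different groups in the product.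

At the saddle point the reacting atoms form a ring of five atoms. One question is left for a chemist planning this: how high is that saddle point?

No structure was relaxed in a solvent: each number there rests on single points at the gas-phase geometries and is set against the gas phase; energies are electronic, at B3LYP-D3(BJ)/def2-SVP, the barrier counted from the complex of the two partners; 0.5 kcal/mol or less counts as about the same. The calculation gives this step a barrier of 13.5 kcal/mol in the gas phase. The conductor-like model raises the barrier by 0.4 kcal/mol in acetonitrile and raises it by 0.2 kcal/mol in toluene: both count as about the same as in the gas phase. SMD raises the barrier by 0.7 kcal/mol in acetonitrile and raises it by 0.9 kcal/mol in toluene. The two continuum models part most for toluene: SMD gives a barrier 0.7 kcal/mol higher than the conductor-like model. Charges are IAO charges. The labelled atoms are C5, N9 and O2 of the nitrile oxide and C3 and C7 of the double bond: C5-C3 and O2-C7 are the new bonds, C5-N9 drops to a double bond and C3-C7 drops to a single bond. At the transition state the labelled atoms bear 0.17 e less charge, signs aside, than at the reactant end of the path. Take 100 steps computed alike whose labelled atoms bear over 0.10 e less charge, signs aside, at the transition state: acetonitrile in the conductor-like model lowers the barrier in 31 of them, leaves it about the same in 36 and raises it in 33; this step is among the 36 with about the same barrier; in SMD acetonitrile raises this step's barrier.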